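One bond to make and one to break in `C[S@@:9]([CH2:1][C:2](c1ccccc1Cl)=[CH2:4])=[O:6]>>C[S:9][O:6][CH2:4][C:2](c1ccccc1Cl)=[CH2:1]`: C4-O6 forms and C1-S9 breaks. The step drawn here, read from left to right, is a [2,3]-sigmatropic rearrangement of an allylic sulfoxide or selenoxide (the Mislow-Evans type).

The reactant is a neutral sulfoxide with a defined configuration drawn at sulfur. S9 carries three groups: a methyl group, the oxygen O6 by a double bond, and the methylene carbon C1. C1 is joined by a single bond to C2. C2 is the inner carbon of a terminal alkene, and the methylene carbon C4 is its outer end. C2 also bears the aryl group, a benzene ring of six carbons with chlorine on the ring carbon next to the point of attachment. The aryl group and the methyl group on sulfur stand on both sides of the arrow as they are, and none of their bonds changes.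

Three further bonds change their order along the reacting chain. S9-O6 drops to a single bond. C2-C1 rises to a double bond. C4-C2 drops to a single bond. At the saddle point, the reacting atoms C1, C2, C4, O6 and S9 form a ring of five atoms.

New in the product is the chain from sulfur through oxygen to carbon: O6 now bridges S9 and C4. S9 now bears only the methyl group and O6, with no configuration drawn there, and C1 is now the terminal methylene of the alkene.

Gas phase, electronic energies, barriers from the reactant at its lowest located minimum; the geometries come from B3LYP-D3(BJ)/def2-SVP. This step's barrier is 13.0 kcal/mol at B3LYP/def2-SVP and 13.1 kcal/mol at B3LYP-D3(BJ)/def2-SVP: it moves by +0.1 kcal/mol. The class's own record, 99 steps computed alike: a median move of -0.8 kcal/mol, eight of ten from -1.5 kcal/mol to +0.1 kcal/mol: this step lies at the upper edge of that span. In eight of ten or more of these steps the class's median, added to the barrier at B3LYP/def2-SVP, gave the barrier at B3LYP-D3(BJ)/def2-SVP to within 0.9 kcal/mol: on a next step of the class computed alike allow for that much. For this step too the sum came within the allowance: 12.2 kcal/mol, 0.9 kcal/mol from its barrier at B3LYP-D3(BJ)/def2-SVP; without the median added the miss is 0.1 kcal/mol; this step is itself among the 99 steps counted. With the geometries unchanged, a better level, ωB97M-V/def2-TZVP, gives this step a barrier of 25.8 kcal/mol.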